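Read from the structures as drawn, `COC(OC)[C:3]([CH:2]=[CH2:5])=[N+:4]=[N-:7]>>COC(OC)[C:3]1=[CH:2][CH2:5][N:7]=[N:4]1` places a dimethoxymethyl group on C3, the diazo carbon, and joins a vinyl group to the same carbon, with C2 as the inner vinyl carbon and C5 as the terminal methylene. The step drawn here, read from left to right, is a 1,5-electrocyclisation of a vinyldiazo compound to a 3H-pyrazole. The left side is one open-chain molecule, in which N4 and N7 make up the diazo unit, N4 with the formal positive charge and N7, the terminal atom, with the formal negative charge. The right side is again one molecule, a five-membered ring of C3, C2, C5, N7 and N4, with no formal charge on any atom. The one new bond is C5-N7, between the terminal atoms of the vinyl group and the diazo unit, and it closes the ring. C2-C3, drawn single on the left, rises to a double bond. C5-C2, drawn double on the left, drops to a single bond. The bond from the diazo carbon to its nitrogen is drawn double on the left and single on the right. Of the two atoms that the new bond joins, C5 bears two hydrogens and N7 bears none, and neither carries a substituent. The dimethoxymethyl group on C3 stands two bonds from C5 and two bonds from N7. A single level serves throughout, B3LYP-D3(BJ)/def2-SVP in the gas phase, for geometries and harmonic frequencies too; throughout this class one molecule becomes another; a reaction energy here is the product side's energy less the reactant side's, taken between the reactant and the product, each at its lowest located minimum; 298.15 K, every species an ideal gas at 1 atm. This step's reaction energy is -7.1 kcal/mol in electronic energy and -4.2 kcal/mol in free energy: a correction of +2.9 kcal/mol. The correction splits into +0.4 kcal/mol from zero-point energy and thermal enthalpy and +2.5 kcal/mol from the entropy term. Over all 14,077 computed steps in which one molecule becomes another, whatever their class, none larger than 26 non-hydrogen atoms, the median correction is 0.0 kcal/mol, four in five from -1.7 kcal/mol to +2.8 kcal/mol; without a class to go by, the estimate is the electronic reaction energy itself, give or take 2.8 kcal/mol. Among 97 counted steps of this class the median correction is +1.8 kcal/mol; +1.0 kcal/mol to +2.4 kcal/mol holds four in five; the step told here stands over that range. Knowing the class sharpens the estimate: add 1.8 kcal/mol to the electronic reaction energy of a further step to reach the one in free energy, margin 0.8 kcal/mol, as far as that range reaches from the median; both margins are on the correction between the two kinds of energy, neither on the level's own error. This step by the coarser rule: -7.1 kcal/mol unchanged, against -4.2 kcal/mol from the calculation, a gap of 2.9 kcal/mol, outside that rule's margin of 2.8 kcal/mol. With the class known, -7.1 kcal/mol plus 1.8 kcal/mol comes to -5.3 kcal/mol, which leaves 1.1 kcal/mol to the computed -4.2 kcal/mol, outside the class's margin of 0.8 kcal/mol; of the two the class's rule lands nearer. With the geometries unchanged, a better level, ωB97M-V/def2-TZVP, gives this step an electronic reaction energy of -14.8 kcal/mol.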